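`C[S@+:3]([CH2-:7])[CH2:2][CH2:8]c1ccccn1`

Question: how does a 2-pyridyl group on C8, in place of a hydrogen, change the barrier of this step?

In the 2-pyridyl member, `C[S@+:3]([CH2-:7])[CH2:2][CH2:8]c1ccccn1`, S3 bears a formal positive charge and three carbons: a methyl group, the negatively charged C7, and C2. C2 is joined to C8, and C8 carries H8 and the pyridine ring, attached through the ring carbon next to nitrogen. The hydrogen member, `C[S@@+:3]([CH2-:7])[CH2:2][CH3:8]`, has a third hydrogen on C8 in place of the ring. The step is drawn as `C[S@+:3]([CH2-:7])[CH2:2][CH2:8]c1ccccn1>>C[S:3][CH3:7].c1ccc([CH:8]=[CH2:2])nc1`, and for the hydrogen member as `C[S@@+:3]([CH2-:7])[CH2:2][CH3:8]>>C[S:3][CH3:7].[CH2:2]=[CH2:8]`. H8-C7 forms, H8-C8 breaks, C2-S3 breaks and C8-C2 rises to a double bond. The varied group sits directly on C8, an atom that loses a bond.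

From the structures one would expect the ring to help in two ways. The forecaster reasoned that negative charge would develop at C8 as the H8-C8 bond lengthened, and that the ring would delocalize it. The forecaster argued that the new double bond between C2 and C8 would be conjugated with the ring, and that part of this stabilization would already be felt at the transition state. A bare hydrogen on C8 should offer neither kind of help. The forecaster expected the 2-pyridyl member to have the lower barrier, and it guessed a figure for the gap between the two.

Energies are given in electronic energy at ωB97M-V/def2-TZVP//B3LYP-D3(BJ)/def2-SVP in the gas phase, unless something else is named, and a barrier is counted from the minimum at the reactant end of the path. The blind forecast that the 2-pyridyl member would have the lower barrier holds: the barrier in electronic energy above the minimum at the reactant end of the path at ωB97M-V/def2-TZVP//B3LYP-D3(BJ)/def2-SVP in the gas phase for the 2-pyridyl member, 10.3 kcal/mol, is lower than that for the hydrogen member, 19.3 kcal/mol. On the size of the difference, the blind forecast of 5.0 kcal/mol for the gap by which the 2-pyridyl member would lie below the other, both barriers taken in electronic energy above the minimum at the reactant end of the path at ωB97M-V/def2-TZVP//B3LYP-D3(BJ)/def2-SVP in the gas phase, came out 4.0 kcal/mol too small. In the calculation, the barrier in electronic energy above the minimum at the reactant end of the path at ωB97M-V/def2-TZVP//B3LYP-D3(BJ)/def2-SVP in the gas phase of the 2-pyridyl member lies 9.0 kcal/mol below that of the hydrogen member.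

Now the two transition states, where bond orders are Wiberg bond orders in the IAO basis and charges are IAO charges, at B3LYP-D3(BJ)/def2-SVP. The varied group stands on C8, and the bonds to ask about next are H8-C8 and H8-C7. H8-C8 and H8-C7 are about equally far along at the transition state of the hydrogen member, and H8-C8 and H8-C7 are about equally far along at the transition state of the 2-pyridyl member. With C2-S3 counted in, the mean share of their change in bond order that the three forming and breaking bonds have made at the transition state of the 2-pyridyl member, 27%, is smaller than that at the transition state of the hydrogen member, 35%. As for the position on the path, the transition state is early in both members. At the end of the path stand the alkene and dimethyl sulfide. The reaction energy in electronic energy between the minima at the two ends of the path at ωB97M-V/def2-TZVP//B3LYP-D3(BJ)/def2-SVP in the gas phase for the 2-pyridyl member, -34.2 kcal/mol, is lower than that for the hydrogen member, -28.7 kcal/mol.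

Now the charges on the reacting atoms. Beginning with the atom that bears the ring, the charge on C8 at the transition state of the 2-pyridyl member, -0.28 e, is more positive than that at the transition state of the hydrogen member, -0.40 e. At the carbon that receives H8, the charge on C7 at the transition state of the 2-pyridyl member, -0.66 e, is more negative than that at the transition state of the hydrogen member, -0.63 e. Among the remaining measures, the two members are about the same in the charge on H8, the charge on C2 and the synchronicity, all at the transition state. For the sulfur that parts from C2, the charge on S3 at the transition state of the 2-pyridyl member, 0.54 e, is more positive than that at the transition state of the hydrogen member, 0.47 e.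

Does the charge on S3 at the transition state go along with the barrier here?

In this pair the lower barrier in electronic energy above the minimum at the reactant end of the path at ωB97M-V/def2-TZVP//B3LYP-D3(BJ)/def2-SVP in the gas phase goes with the more positive charge on S3 at the transition state.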